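In `C[C:2]#[N+:9][N-:4]c1ccc(C#N)cc1` a methyl group sits on C2, and C2 is triple-bonded to N9. N9 carries a formal plus charge and stands between C2 and N4. N4 carries a formal minus charge and a phenyl ring, and that ring bears a cyano group para to N4. In `FC(F)(F)[C:8]#[N:5]` a trifluoromethyl group sits on C8, and C8 is triple-bonded to N5.

The two molecules give `C[c:2]1[n:9][n:4](-c2ccc(C#N)cc2)[c:8](C(F)(F)F)[n:5]1`, a five-membered ring. C2, N9 and N4 come from the molecule with the methyl group, C8 and N5 from the one with the trifluoromethyl group. The methyl group stays on C2, the phenyl ring stays on N4, and the trifluoromethyl group stays on C8. N4 and C8 are now neighbours in the ring, and N5 lies between C8 and C2. The cyano group on the phenyl ring stands unchanged on both sides. Two bonds form: C2-N5 and N4-C8. C2-N9 and N5-C8, each drawn as a triple bond on the left, stand as ring bonds on the right.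

The step drawn here, read from left to right, is a 1,3-dipolar cycloaddition of a nitrile imine to a cyano group.

The drawing leaves open what lies between these two ends, and energies and bond orders enter from here on. Unless something else is named, barriers are counted from the complex of the two partners and given in electronic energy, in the gas phase, at B3LYP-D3(BJ)/def2-SVP. The charges are IAO charges and the bond orders are of Wiberg's kind, in the IAO basis.

The bonds to look at on the path are C2-N5 and N4-C8: the point at 24% of the stretch of the path in which the bonds change has an electronic energy at B3LYP-D3(BJ)/def2-SVP in the gas phase of 6.7 kcal/mol above the complex of the two partners, with 2.25 Å for C2-N5 (bond order 0.18), 2.25 Å for N4-C8 (0.21).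

Where does the transition state lie? The transition state comes at 27% of the stretch of the path in which the bonds change.

How far have C2-N5 and N4-C8 moved in bond order at that saddle point? At the transition state the two forming bonds stand, on average, at 17% of their change in bond order; under 40% counts as early and over 60% as late, so it is early; the per cent of the stretch measures something else, the place on the way.

How high is the barrier? The calculation finds a 6.8 kcal/mol barrier in electronic energy above the complex of the two partners at B3LYP-D3(BJ)/def2-SVP in the gas phase. Beside it stands an 8.4 kcal/mol barrier in electronic energy above the complex of the two partners at ωB97M-V/def2-TZVP//B3LYP-D3(BJ)/def2-SVP in the gas phase.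

Next on the path, the atoms to look at are again C2 and N5, and N4 and C8: the point at 49% of the stretch of the path in which the bonds change has an electronic energy at B3LYP-D3(BJ)/def2-SVP in the gas phase of 1.5 kcal/mol above the complex of the two partners, with 1.92 Å for C2-N5 (bond order 0.52), 2.03 Å for N4-C8 (0.45).

The path goes on beyond the point at 49% of that stretch: the energy there is still 75.7 kcal/mol above the minimum at the product end of the path. The step as drawn has a -74.2 kcal/mol reaction energy in electronic energy between the minima at the two ends of the path at B3LYP-D3(BJ)/def2-SVP in the gas phase.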